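At the reactant end of the path, before any bond has started to change, the whole step is drawn as `O=C(C(F)(F)F)[C:2]1=[CH:3][C@H:6]2CC[C@@H:1]1[C:5]2=[O:7]>>[O+:7]#[C-:5].O=C(C(F)(F)F)[C:2]1=[CH:1]CC[CH:6]=[CH:3]1`. The step drawn here, read from left to right, is a cheletropic loss of carbon monoxide from a cyclic ketone to a diene.

The reactant, `O=C(C(F)(F)F)[C:2]1=[CH:3][C@H:6]2CC[C@@H:1]1[C:5]2=[O:7]`, is a bridged bicyclic ketone. Its skeleton is a six-membered ring of carbon atoms, and a single carbonyl carbon spans that ring from one side to the opposite side. By the labels, C1 and C6 are the two bridgehead carbons, each bearing one hydrogen. C5 is the bridging carbonyl carbon, double-bonded to O7 and singly bonded to both C1 and C6. Three links run between the bridgeheads: C5 alone; C2 and C3, joined by a double bond; and two methylene carbons, which carry no labels.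

The groups at the reacting atoms are few. C2 is bonded to C1 and bears a trifluoroacetyl group, a second ketone carbonyl whose carbon also holds a trifluoromethyl group. C3 bears one hydrogen and is bonded to C6. The reactant thus holds two carbonyl groups: the bridging one departs, and the one on C2 stays in place. The methylene carbons stand next to C1 and C6 on the other side of the ring, and their bonds are absent from the list of changes.

Two bonds break, C6-C5 and C1-C5. These are the only two links of C5 to the skeleton, so C5 departs with O7 as carbon monoxide, `[C-:5]#[O+:7]`, in which C5-O7 is drawn as a triple bond. No new bond forms between separate atoms; the other changes are changes of order within the six-membered ring. C6-C3 rises to a double bond. C2-C1 rises to a double bond. C3-C2 drops to a single bond. What remains is the diene `O=C(C1=CCCC=C1)C(F)(F)F`, with the labels `O=C(C(F)(F)F)[C:2]1=[CH:1]CC[CH:6]=[CH:3]1`. Its two double bonds are linked through the single bond C3-C2, and the trifluoroacetyl group sits on C2, an inner carbon of that diene.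

A bond's progress is the share made of its change in Wiberg bond order from end to end of the path; the energies, electronic, in the gas phase, at B3LYP-D3(BJ)/def2-SVP, count from the minimum at the reactant end of the path. 31.9 kcal/mol is the barrier, +7.5 kcal/mol the reaction energy. The saddle point has C6-C5 at 2.51 Å (bond order 0.21) and C1-C5 at 1.86 Å (bond order 0.55). At the saddle point the two breaking bonds have come 59% of their way on the mean; its class, 333 steps computed alike, has a median of 58%, with eight of ten from 56% to 60%: this step lies at the upper edge of that span, within a point of its end. Up to a reaction energy of +28.4 kcal/mol, their median, these steps make up the less uphill half, with saddle points at a median of 57%; the other half at 58%: within a point of each other: in this class the two halves do not part; this step is of the less uphill half. Taken class by class, 87 classes computed alike: the classes' saddle points lie at a median of 27% in the third with the most downhill median reaction energies (-107.9 kcal/mol to -31.5 kcal/mol), 39% in the middle third, 51% in the third at the uphill end (-9.5 kcal/mol to +39.7 kcal/mol); this step's class, at +28.4 kcal/mol, belongs to the last third; for related steps textbooks know this direction, the more downhill the earlier the saddle point, as the Hammond postulate. A next step of this step's class has 2 points to allow for around the class's median: eight of ten or more of its steps keep within that.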